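In `Fc1ccc(/[CH:3]=[CH:9]/[CH2:4][O:6][C:1](C(F)(F)F)=[NH:7])cc1>>Fc1ccc([C@@H:3]([NH:7][C:1](C(F)(F)F)=[O:6])[CH:9]=[CH2:4])cc1` N7-C3 has to form and O6-C4 has to break. The step drawn here, read from left to right, is a [3,3]-sigmatropic rearrangement of an allylic imidate to an amide (the Overman type). The starting material is an open chain with two ends that matter. At one end stands C1, which carries a trifluoromethyl group, a double bond to N7 and a single bond to O6. N7 bears one hydrogen. O6 links C1 to the methylene carbon C4, and C4 is joined to C9. C9 bears one hydrogen and is joined by a trans double bond to C3, the other end of the chain. C3 bears one hydrogen and a para-fluorophenyl group. Along the chain, four atoms separate N7 from C3: C1, O6, C4 and C9.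

Besides the bond that forms and the bond that breaks, four bonds change their order in the same step. On the imidate side, C1-O6 rises to a double bond and N7-C1 drops to a single bond. On the alkene side, C4-C9 rises to a double bond and C9-C3 drops to a single bond. At the saddle point the reacting atoms form a ring of six atoms, in a chair shape.

The product is a trifluoroacetamide. N7 now bears C3, and O6 is the carbonyl oxygen on C1. C4 has become the terminal methylene end of a vinyl group. C3 now carries four different groups, hydrogen, the para-fluorophenyl group, N7 and the vinyl group, and it is drawn as a single configuration.

Gas phase, electronic energies, barriers from the reactant at its lowest located minimum; the geometries come from B3LYP-D3(BJ)/def2-SVP. This step's barrier is 30.7 kcal/mol at B3LYP-D3(BJ)/def2-SVP and 28.6 kcal/mol at B3LYP-D3(BJ)/def2-TZVP: it moves by -2.1 kcal/mol. Eight of ten of the 85 steps of its class computed alike show a move between -2.3 kcal/mol and -0.1 kcal/mol, with a median of -1.3 kcal/mol: this step lies inside that span. In eight of ten or more of these steps the class's median, added to the barrier at B3LYP-D3(BJ)/def2-SVP, gave the barrier at B3LYP-D3(BJ)/def2-TZVP to within 1.2 kcal/mol: on a next step of the class computed alike allow for that much. For this step too the sum came within the allowance: 29.4 kcal/mol, 0.8 kcal/mol from its barrier at B3LYP-D3(BJ)/def2-TZVP.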